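Which groups sit at the reacting atoms in `OC[c:2]1nc[cH:1][n:8][n:6]1.Fc1ccc(C[C:9]#[CH:4])cc1>>OC[c:2]1nc[cH:1][cH:4][c:9]1Cc1ccc(F)cc1.[N:8]#[N:6]`? The six-membered ring of `OC[c:2]1nc[cH:1][n:8][n:6]1` holds three nitrogen atoms. Its C2 carries a hydroxymethyl group and has N6 and another ring nitrogen as neighbours. C1, across the ring from C2, carries a hydrogen and has N8 and a ring carbon as neighbours. N6 and N8 are bonded to each other and carry no substituent. In `[CH:4]#[C:9]Cc1ccc(F)cc1`, C9 and C4 are the two ends of a carbon-carbon triple bond. C4 is the terminal carbon and carries a hydrogen, and C9 carries a methylene group joined to a para-fluorophenyl ring.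

What kind of step is drawn?

As drawn, from left to right, this step is a Diels-Alder reaction of a triazine or pyridazine with an alkyne in which dinitrogen leaves in the same kinetic step.

From the saddle point the path followed at this level leads down to the aromatic ring and dinitrogen; at the bicyclic adduct's geometry, far below the saddle point, it crosses a nearly flat shelf, falling only a little, without stopping at a minimum: on this path cycloaddition and loss of dinitrogen are one step.

Which bonds change between the labelled atoms? C2-C9 forms and C1-C4 forms, and these two new carbon-carbon bonds tie the alkyne to the ring. C2-N6 breaks and N8-C1 breaks, and these two carbon-nitrogen bonds are what hold N6 and N8 in the ring.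

What is new in the products? The six-membered ring of `OC[c:2]1nc[cH:1][cH:4][c:9]1Cc1ccc(F)cc1` is a pyridine ring with one nitrogen. In it, C9 is a ring atom bearing the para-fluorobenzyl group, next to C2 with its hydroxymethyl group, and C4 bears its hydrogen next to C1 with its own. C9-C4, the triple bond of the alkyne, is now a bond of this ring. N6 and N8 leave as `N#N`, joined by a triple bond.

Both barriers are electronic energies in the gas phase, counted from the separated molecules, on geometries from B3LYP-D3(BJ)/def2-SVP.

Between B3LYP/def2-SVP and B3LYP-D3(BJ)/def2-SVP this step's barrier moves by -11.9 kcal/mol: from 27.6 kcal/mol to 15.7 kcal/mol.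

The moves of 296 steps computed alike in its class have the median -10.0 kcal/mol; eight of ten of those steps lie between -11.9 kcal/mol and -8.5 kcal/mol: this step lies at the lower edge of that span.

Take what B3LYP/def2-SVP gives for the barrier of a next step computed alike, add the class's median, and the result estimates the B3LYP-D3(BJ)/def2-SVP barrier within an allowance of 1.9 kcal/mol: for eight of ten or more of the counted steps the allowance was enough.

With nothing added this step's barriers at B3LYP/def2-SVP and at B3LYP-D3(BJ)/def2-SVP lie 11.9 kcal/mol apart; after the median is added the sum, 17.6 kcal/mol, stands 1.9 kcal/mol away, within the allowance.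

This step is one of the 296 steps counted.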